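Two reactions to compare: `CCC(=O)c1cccc[c:5]1[O:9]/[C:2](C)=[N:8]/C>>CCC(=O)c1cccc[c:5]1[N:8](C)[C:2](C)=[O:9]` and `C/[N:8]=[C:2](\C)[O:9][c:5]1ccccc1-c1ccco1>>C[N:8]([C:2](C)=[O:9])[c:5]1ccccc1-c1ccco1`.

The pair shown is made of two reactions of a single class: each time, from left to right as drawn, a Chapman rearrangement.

The single change from one member to the other is one substituent on the benzene ring: the propanoyl member has a propanoyl group there, attached through its carbonyl carbon, and the 2-furyl member has a 2-furyl group, attached through the furan carbon next to the furan oxygen. Everything else in the drawing is shared, so the two can be read at once. Left-hand side, both members: ring carbon C5 carries O9, O9 is bonded to C2, and C2 carries a methyl group and a double bond to N8, which has a methyl group of its own. Right-hand side, both members: C5 carries N8, N8 is a three-connected nitrogen bonded to C5, C2 and its methyl group, and C2 is a carbonyl carbon with O9 as its oxygen. Bond by bond: C5-N8 forms, and it is the new bond on the right-hand side. C5-O9 breaks. O9-C2 rises to a double bond, and C2-N8 drops to a single bond. Now the position of the changed group, which is the last thing to note from the drawing. In each member it stands on the ring carbon next to C5, on each side of the reaction.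

Which member has the lower, that is the more negative, reaction energy is said only for differences above 1.0 kcal/mol; right-hand side less left-hand side, taken between the reactant and the product, each at its lowest located minimum: that is either member's reaction energy; the structures of reactants and products were optimised once, at B3LYP-D3(BJ)/def2-SVP, and their harmonic frequencies come from that level too; the level B3LYP-D3(BJ)/def2-SVP and the gas phase are common to the four reaction energies; a molecule's zero-point-corrected energy takes in, beside the electronic energy, the energy that its harmonic vibrations keep at absolute zero.

The propanoyl member has a reaction energy of -19.5 kcal/mol in electronic energy, the 2-furyl member one of -20.4 kcal/mol, 0.9 kcal/mol from each other: no lower member is named.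

Taken in the zero-point-corrected energy, the reaction energy is -18.8 kcal/mol in the propanoyl member's case and -19.9 kcal/mol in the 2-furyl member's; the two differ by 1.1 kcal/mol, with the 2-furyl member the lower.

On paper, the 2-furyl member's reaction forwards and the propanoyl member's backwards add up to an exchange, whose energy is the 2-furyl member's reaction energy less the propanoyl member's.

The shifts from electronic energy to the zero-point-corrected energy are +0.7 kcal/mol (the propanoyl member) and +0.5 kcal/mol (the 2-furyl member); with its sign, the difference is -0.9 kcal/mol before and -1.1 kcal/mol after the change, 0.2 kcal/mol apart.

From 132 reactions of this class 178 pairs were formed and counted: one reaction energy shifts by 0.6 kcal/mol and a pair's difference by 0.1 kcal/mol (median sizes); in eight pairs out of ten the difference changes by 0.2 kcal/mol at most; 67 pairs can be ranked in electronic energy, and in the zero-point-corrected energy the ranking is unchanged in 63, reversed in none and lost, as too close, in 4; this pair is one of the pairs counted for the class.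

On a further pair from this class, the difference in the zero-point-corrected energy can be put equal to the one in electronic energy, a rule that is off by 0.2 kcal/mol or less eight times out of ten; the lower member stays the lower in 63 of 67 pairs that can be ranked; a difference changes by 0.1 kcal/mol in the median, a reaction energy on its own shifts by 0.6 kcal/mol: at least twice as much; the accuracy of the harmonic treatment is not what these counts test.

This pair's own difference changes by 0.2 kcal/mol between the two settings, within the rule's 0.2 kcal/mol; and a ranking is possible in the zero-point-corrected energy (the 2-furyl member lower) but not in electronic energy.

How often such an estimate holds was counted on some computed cases of the class; for further cases it may hold less often.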